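In `Br[C:6]#[N+:8][O-:3].CC(C)(C)C(=O)[CH:7]=[CH2:4]>>CC(C)(C)C(=O)[C@@H:7]1[O:3][N:8]=[C:6](Br)[CH2:4]1` the bonds to be made are C6-C4 and O3-C7, while C6-N8 drops to a double bond and C4-C7 drops to a single bond. The step drawn here, read from left to right, is a 1,3-dipolar cycloaddition of a nitrile oxide to an alkene. The nitrile oxide is `Br[C:6]#[N+:8][O-:3]`: a bromine atom is attached to C6, C6 is triply bonded to N8, and N8 is singly bonded to O3. As drawn, N8 bears a formal positive charge and O3 a formal negative charge. The alkene is `CC(C)(C)C(=O)[CH:7]=[CH2:4]`, which is also a ketone. Its double bond joins C4, a methylene end with two hydrogens, to C7, which bears one hydrogen and the carbonyl carbon. That carbonyl carbon carries a tert-butyl group on its other side. The drawn pairing is regiochemically specific: the carbon end of the nitrile oxide, C6, meets the methylene end C4, and its oxygen end, O3, meets the substituted alkene carbon C7. The bromine atom, the carbonyl group and the tert-butyl group stay attached as they are drawn in the reactants. The product is `CC(C)(C)C(=O)[C@H:7]1[CH2:4][C:6](Br)=[N:8][O:3]1`, with a new five-membered ring made up of O3, N8, C6, C4 and C7 and with formal charges on none of its atoms. In that ring C7 now bears O3, C4, one hydrogen and the ketone side chain, and it is a stereocentre with the configuration drawn. C6 now bears C4 and the bromine atom alongside its double bond to N8. On geometries from B3LYP-D3(BJ)/def2-SVP throughout: electronic energies in the gas phase, with barriers from the complex of the two partners. From the separated molecules this step's barrier at B3LYP-D3(BJ)/def2-SVP reads 1.4 kcal/mol; they first bind to a complex 7.5 kcal/mol below them, and from that complex the barriers here are counted. Keep basis-set superposition in mind: with a double-zeta basis, partners that sit close use each other's basis functions, so the complex and the saddle point both come out a few kcal/mol too low relative to the separated molecules. Between B3LYP-D3(BJ)/def2-SVP and ωB97M-V/def2-TZVP this step's barrier moves by +3.1 kcal/mol: from 8.9 kcal/mol to 12.0 kcal/mol. Among the 1,474 steps of its class computed alike the median move is +2.7 kcal/mol; between +1.7 kcal/mol and +3.5 kcal/mol lie eight of ten: this step lies inside that span. Add the class's median to a barrier at B3LYP-D3(BJ)/def2-SVP: in eight of ten or more of these steps the sum lay within 1.0 kcal/mol of the barrier at ωB97M-V/def2-TZVP; on a next step of the class allow for as much. On this step itself 8.9 kcal/mol with the median added gives 11.6 kcal/mol, 0.4 kcal/mol from the 12.0 kcal/mol at ωB97M-V/def2-TZVP: within that allowance; with nothing added the two barriers lie 3.1 kcal/mol apart; this step is one of the 1,474 steps counted.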